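On seeing `C[C:7](C)=[N:3]C#N.[CH4:4]>>C[C:7](C)([NH:3]C#N)[CH3:4]`, the forecaster thought of cost. Partner A is `[CH4:4]`, which bears H4 and C4, and partner B is `C[C:7](C)=[N:3]C#N`, which bears N3 and C7. C7 carries two methyl groups, N3 carries the cyano group, and a double bond joins C7 to N3. C4-H4 breaks, C7-C4 and N3-H4 are the new bonds, and C7-N3 drops to a single bond. The reacting atoms form a ring of four atoms at the transition state.

The forecaster reasoned that additions of this kind were costly and that methane was the worst case. It thought the ring of four atoms would give poor overlap between the breaking bond and the double bond. The forecaster argued that the two methyl groups on C7 would hinder the approach of C4. It judged that the cyano group would help at C7 less than it would hurt at N3. The forecaster concluded that the substituents would not rescue the barrier.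

The shape of the transition state was the next question. The forecaster reasoned that the carbon-hydrogen bond would have to be nearly broken before either new bond gained much strength. It expected the new bond to C7 to form only at short range. It pictured C4-H4 stretched well past its normal length and N3-H4 already well developed. The forecaster concluded that the transition state would be late and product-like.

Now the calculation takes over, and the first thing a synthetic chemist asks is what the climb costs. For the energies that follow, unless something else is named, an energy here is an electronic energy at ωB97M-V/def2-TZVP on geometries from B3LYP-D3(BJ)/def2-SVP in the gas phase, and a barrier is counted from the complex of the two partners. Each partner has to be bent into shape, and the two bent partners then meet. The 32.6 kcal/mol of electronic energy to distort partner A, the 22.5 kcal/mol of electronic energy to distort partner B and the electronic interaction energy of 21.7 kcal/mol between them add up to the barrier of 76.8 kcal/mol in electronic energy above the separated molecules at B3LYP-D3(BJ)/def2-SVP in the gas phase. The other figure for the climb is a barrier of 78.2 kcal/mol in electronic energy above the complex of the two partners at ωB97M-V/def2-TZVP//B3LYP-D3(BJ)/def2-SVP in the gas phase. The blind forecast of 72.0 kcal/mol for the barrier in electronic energy above the complex of the two partners at ωB97M-V/def2-TZVP//B3LYP-D3(BJ)/def2-SVP in the gas phase lies 6.2 kcal/mol under the calculated value. The step closes with a reaction energy in electronic energy between the minima at the two ends of the path at ωB97M-V/def2-TZVP//B3LYP-D3(BJ)/def2-SVP in the gas phase that comes to -12.6 kcal/mol.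

What do the frontier orbitals of the two molecules look like? Partner A offers the HOMO of partner A at -10.6 eV at B3LYP-D3(BJ)/def2-SVP, and partner B offers the LUMO of partner B at -1.9 eV at B3LYP-D3(BJ)/def2-SVP. The gap from the HOMO of partner B to the LUMO of partner A at B3LYP-D3(BJ)/def2-SVP, 9.5 eV, is larger than the gap from the HOMO of partner A to the LUMO of partner B at B3LYP-D3(BJ)/def2-SVP, 8.8 eV.

Next come the atoms themselves, starting with the bond that methane has to give up. Methane enters with C4-H4 at 1.10 Å at the reactant end of the path, and the ring of four atoms holds C4-H4 at 1.38 Å at the transition state. The forecast of 1.42 Å for C4-H4 is 0.04 Å longer than the calculated value and counts as a hit. The hydrogen then needs a new home on nitrogen. The product carries N3-H4 at 1.02 Å at the product end of the path, and the ring carries N3-H4 at 1.40 Å at the transition state. For the bond to nitrogen, the forecast of 1.30 Å for N3-H4 is 0.10 Å shorter than the calculated value and counts as a hit. The new carbon-carbon link appears as C7-C4 at 1.98 Å, and the product carries C7-C4 at 1.54 Å at the product end of the path.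

Lengths tell only part of the story, and one definition is needed for the rest: by bond order is meant the Wiberg bond order in the IAO basis, by charge the IAO charge, at B3LYP-D3(BJ)/def2-SVP. The ring has C7-C4 with a bond order of 0.47 at the transition state, N3-H4 with a bond order of 0.25 and C4-H4 with a bond order of 0.28. The old double bond stands as C7-N3 with a bond order of 1.02. The migrating hydrogen is worth a look as well: H4 carries a charge of 0.13 e on H4 at the reactant end of the path, then a charge of 0.35 e on H4 at the transition state. Its new partner N3 carries a charge of -0.27 e on N3 at the reactant end of the path, then a charge of -0.48 e on N3 at the transition state.

How far has each bond come? C7-C4 has made 47% of its change in bond order, and N3-H4 has made 28% of its change in bond order. On the side of the bond being given up, C4-H4 has made 71% of its change in bond order. The three forming and breaking bonds have made 49% of their change in bond order on average. Alongside these stands a synchronicity of 0.77 at the transition state. As for the look of the transition state, the blind forecast that the transition state would be late does not hold: this is a central transition state.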